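Take the bonds to be made and broken by their atom labels, and read them off the reaction as drawn: `CC(=O)[N-:2][N+:4](C)=[CH2:9].COC[CH:5]=[CH2:8]>>COC[C@H:5]1[CH2:9][N:4](C)[N:2](C(C)=O)[CH2:8]1`. As drawn, from left to right, this step is a 1,3-dipolar cycloaddition of an azomethine imine to an alkene. Which bonds do you have to make? C9-C5 forms, and N2-C8 forms. What happens to the two double bonds? C9-N4 drops to a single bond, and C5-C8 drops to a single bond. Now look at what sits on each reacting atom. In the azomethine imine, C9 is a methylene end. N4 carries the formal positive charge and a methyl group, while N2 carries the formal negative charge and an acetyl group. In the alkene, C8 is a methylene end, and C5 bears one hydrogen and a methoxymethyl group. What do you find on the product side? You find a five-membered ring with no formal charge, its ring atoms linked in the sequence C5, C9, N4, N2, C8. C5 is drawn there as a stereocentre. The barriers told here are electronic energies, all at B3LYP-D3(BJ)/def2-SVP; each barrier stands above the separated molecules; the geometries are those optimised in the gas phase, and a solvent model enters by single-point energies on them. This step's barrier is 8.0 kcal/mol in a conductor-like polarizable continuum model of acetonitrile and 7.3 kcal/mol in the SMD (solvation model based on density) continuum model of acetonitrile; that makes a shift of -0.7 kcal/mol. Across the 247 steps counted in this class, the shift of the barrier has -0.7 kcal/mol as its median and -1.2 kcal/mol to -0.4 kcal/mol as the span of eight in ten; this step, itself counted, lies within that span. Should a further step of the class come up, the class's rule gives that step's barrier in the SMD model of acetonitrile as the one in the conductor-like model of acetonitrile less 0.7 kcal/mol; the margin on that is 0.5 kcal/mol, the span's greatest distance from the median; that margin is on the change of model alone; with 0.5 kcal/mol of margin on 0.7 kcal/mol, eight cases of ten share the sign of the shift, while its size runs from -1.2 kcal/mol to -0.4 kcal/mol. Put to this step, the rule gives 8.0 kcal/mol less 0.7 kcal/mol, or 7.3 kcal/mol: to the tenth the barrier computed in the SMD model of acetonitrile; with nothing taken off the gap would be 0.7 kcal/mol.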